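`O=[c:8]1[o:4][n:2][c:5](-[c:3]2ccc(-c3ccoc3)nc2)[o:6]1`

C5 of the five-membered ring carries a pyridine ring, attached through the pyridine's C3, and C8 of the same ring carries a carbonyl oxygen: `O=[c:8]1[o:4][n:2][c:5](-[c:3]2ccc(-c3ccoc3)nc2)[o:6]1>>O=[C:8]=[O:4].c1cc(-c2cc[c:3]([N:2]=[C:5]=[O:6])cn2)co1`. The starting molecule has a ring that runs C8, O4, N2, C5, O6 and back to C8. N2 is double-bonded to C5 and single-bonded to O4, and it carries no group of its own. C5 stands between N2 and O6, and C8 stands between O4 and O6. Both ring neighbours of C3 in the pyridine are unsubstituted carbons, and one of them is next to the pyridine nitrogen. The carbon opposite C3 bears a furan ring, attached through a furan carbon that is not next to the furan oxygen. This one molecule comes apart into two, carbon dioxide and an isocyanate, as three bonds break and one forms. The five-membered ring opens where N2-O4 breaks and where C8-O6 breaks. C8 departs with O4 and its carbonyl oxygen as carbon dioxide, and O4-C8 rises to a double bond. C3-C5 breaks and C3-N2 forms, which hands the pyridine from carbon to nitrogen. C5-O6 rises to a double bond, and C5 now bears only N2 and O6, each through a double bond. The numbers of 50 reactions of our own computing, each, as drawn, a loss of carbon dioxide from a dioxazolone to an isocyanate (the Lossen type), stand together on a card (a summary in numbers, counted over reactions of one class) of this reaction's class; these reactions all start from a 1,4,2-dioxazol-5-one whose position 3 bears a pyridin-3-yl ring with a group at its own position 6. Electronic energies throughout, at ωB97M-V/def2-TZVP//B3LYP-D3(BJ)/def2-SVP in the gas phase; barriers are measured from the minimum at the reactant end of the path. The barriers on the card centre on a median of 44.5 kcal/mol and, for eight of ten, stay between 44.1 kcal/mol and 45.0 kcal/mol. With each member left out in turn, the median of the others misses its barrier by 0.3 kcal/mol on the mean and comes within two kcal/mol for 100% of them. The other members' median gives this reaction 44.5 kcal/mol. 44.5 kcal/mol is the barrier from this reaction's own calculation. Held against the range that eight in ten of the card's barriers fill, this barrier lies inside it. The estimate meets the calculated barrier to the tenth; the card's mean error is 0.3 kcal/mol. At the saddle point, for C3-N2 the card's middle eight tenths run from 2.13 Å to 2.16 Å, the card's estimate is 2.15 Å, the calculated length 2.14 Å; for C3-C5 the card's middle eight tenths run from 1.52 Å to 1.53 Å, the card's estimate is 1.52 Å, the calculated length 1.52 Å; for N2-O4 the card's middle eight tenths run from 1.91 Å to 1.95 Å, the card's estimate is 1.93 Å, the calculated length 1.94 Å; for C8-O6 the card's middle eight tenths run from 2.06 Å to 2.20 Å, the card's estimate is 2.14 Å, the calculated length 2.09 Å.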